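Begin with what the forecaster could see: the two structures, the list of bonds that change, the level, the medium and the question asked. What it could not see was any number from the calculation, whether an energy, a length or a bond order. So you start where it started, with the reaction as drawn: `C[C:7](=O)[C@@H:1](C)[N:3]=[C:2]=O>>C[C:7](=O)[N:3]1[C:2](=O)[C@@H:1]1C`.

What can you read off that? On the left, C1 carries a methyl group, a hydrogen, the acetyl carbon C7 and the nitrogen N3 of an isocyanate. On the right, C7 sits on N3, and N3, C2 and C1 make up a three-membered ring. C1-C7 breaks, C1-C2 and C7-N3 form, and N3-C2 drops to a single bond. The acetyl group has moved from carbon to nitrogen, and a ring has closed in the same step.

What would somebody make of this with no computer at hand? The forecaster pictured a saddle point with C7 bridging C1 and N3 in a tight geometry. The forecaster reasoned that a three-membered ring holding a carbonyl and an acylated nitrogen would be costly, and it concluded that the step should be clearly endothermic. It inferred that the transition state should therefore lie late and look like the product. The forecaster expected the barrier to stand above those of typical concerted rearrangements, since three bonds would reorganise at once and much of the ring's cost would already be paid at the saddle point. It expected C1-C7 to be considerably stretched there. It also expected C7-N3 to be shorter than C1-C7 and close to completion.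

Now to the calculation. It finds a single imaginary frequency of 685i cm-1, and the path has a single stage.

Energies come next. Energies are given in electronic energy at M06-2X/def2-TZVP//B3LYP-D3(BJ)/def2-SVP in the gas phase, unless something else is named, and a barrier is counted from the minimum at the reactant end of the path. The reaction carries a 23.5 kcal/mol reaction energy in electronic energy between the minima at the two ends of the path at M06-2X/def2-TZVP//B3LYP-D3(BJ)/def2-SVP in the gas phase. How high is the climb? The calculation gives a barrier of 77.3 kcal/mol in electronic energy above the minimum at the reactant end of the path at M06-2X/def2-TZVP//B3LYP-D3(BJ)/def2-SVP in the gas phase. The blind forecast of 55.0 kcal/mol for the barrier in electronic energy above the minimum at the reactant end of the path at M06-2X/def2-TZVP//B3LYP-D3(BJ)/def2-SVP in the gas phase came out 22.3 kcal/mol too low.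

What about the bonds themselves? For the bond to nitrogen the optimised structure has C7-N3 measuring 1.70 Å at the transition state, and then C7-N3 measuring 1.41 Å at the product end of the path. The blind forecast of 1.85 Å for C7-N3 at the transition state came out 0.15 Å too long, which counts as a hit. The breaking bond goes from C1-C7 measuring 1.55 Å at the reactant end of the path to C1-C7 measuring 1.77 Å at the transition state. The forecast of 2.05 Å for C1-C7 came out 0.28 Å too long. The ring closure comes with C1-C2 measuring 1.58 Å, and then C1-C2 measuring 1.49 Å at the product end of the path.

Which stretch carries the motion across the saddle? C1-C7 makes up 41% of the stretching of the three forming and breaking bonds in the imaginary mode, C1-C2 makes up 32% of the stretching of the three forming and breaking bonds in the imaginary mode, and C7-N3 makes up 28% of the stretching of the three forming and breaking bonds in the imaginary mode.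

How far has each bond come? For that you need a scale: bond orders are Wiberg bond orders in the IAO basis and charges are IAO charges, at B3LYP-D3(BJ)/def2-SVP. The computed structure has C1-C2 with a bond order of 0.69 at the transition state, C7-N3 with a bond order of 0.52 and C1-C7 with a bond order of 0.52. Beside these stands N3-C2 with a bond order of 1.41. And the charges on the two carbons? The calculation sets C1 with a charge of -0.03 e at the reactant end of the path beside C1 with a charge of -0.06 e at the transition state, and C7 with a charge of 0.38 e at the reactant end of the path beside C7 with a charge of 0.44 e at the transition state. As for progress, C1-C2 has made 74% of its change in bond order, C7-N3 has made 50% of its change in bond order, and C1-C7 has made 45% of its change in bond order. By this measure, C7-N3 falls short of the forecaster's guess that it would be close to completion. At the transition state, C1-C2 is further along than C7-N3. On average the three forming and breaking bonds stand at 57% of their change in bond order at the transition state. The blind forecast that the transition state would be late does not hold: this is a central transition state.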